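`N#Cc1cccc(-[n:9]2[n:5][n:1][c:7](-c3ccccc3)[n:3]2)c1`

Two groups sit on the reacting atoms here, a phenyl group on C7 and, on N9, a benzene ring that carries a cyano group meta to N9: `N#Cc1cccc(-[n:9]2[n:5][n:1][c:7](-c3ccccc3)[n:3]2)c1>>N#Cc1cccc([N-:9][N+:3]#[C:7]c2ccccc2)c1.[N:5]#[N:1]`. As drawn, from left to right, this step is a loss of dinitrogen from a 2,5-disubstituted tetrazole to a nitrile imine.

What do you have on the left of the arrow? You have one neutral molecule built around a five-membered ring of four nitrogens and one carbon. Walk round that ring and you meet N9, N5, N1, C7 and N3, and then you are back at N9. Where are the substituents? There are two of them: C7, the one ring carbon, bears the phenyl group, and N9 bears the cyano-substituted benzene ring. N5, N1 and N3 carry no substituent, and the ring holds no hydrogen atom. C7 has N1 and N3 as its neighbours in the ring, and N9 has N5 and N3.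

Which bonds change? Two ring bonds break, C7-N1 and N9-N5. Those are the two bonds that tie the pair N5 and N1 to the rest of the ring. Between N5 and N1 the bond stays, and N5-N1 rises to a triple bond, which gives dinitrogen, the second product. What, then, is left on the other side? Both aryl groups are drawn unchanged, the cyano group included, and they now stand at the two ends of an open chain of three atoms, C7, N3 and N9. C7-N3 rises to a triple bond, and C7 bears that triple bond and the phenyl group. N3 keeps its link to N9 and carries a formal positive charge. N9 bears the cyano-substituted benzene ring and a formal negative charge.

In this class one molecule passes through the saddle point; level, geometries and harmonic frequencies: B3LYP-D3(BJ)/def2-SVP; an ideal gas, 298.15 K, 1 atm; barriers count from the reactant at its lowest located minimum. Added here are the changes in zero-point energy and thermal enthalpy and the entropy term, which is minus the temperature times the change in entropy. A correction of -4.8 kcal/mol leads from 36.8 kcal/mol in electronic energy to 32.0 kcal/mol in free energy. By itself the entropy term is -1.9 kcal/mol: on one molecule's way to the saddle point, translation and nearly all rotation stay as they were. 197 reactions of the class are counted: their median correction is -4.7 kcal/mol, and four of five run from -5.0 kcal/mol to -4.1 kcal/mol; here it lies inside that range. A margin of 0.6 kcal/mol around the electronic barrier less 4.7 kcal/mol took in at least four in five of these reactions: keep it for a further reaction. What the median correction gives here, 32.1 kcal/mol, misses the computed 32.0 kcal/mol by 0.1 kcal/mol: inside the margin.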